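`F[C:9]1=[CH:5][C@@H:3](c2ccccc2)[N:8]=[N:1][CH2:7]1`

A phenyl group and one hydrogen sit on C3, a stereocentre as drawn; C7, the carbon on the other nitrogen, is a methylene carbon, and a fluorine sits on C9, the ring carbon next to C7. The reaction as drawn is `F[C:9]1=[CH:5][C@@H:3](c2ccccc2)[N:8]=[N:1][CH2:7]1>>F[C:9](/[CH:5]=[CH:3]/c1ccccc1)=[CH2:7].[N:8]#[N:1]`. The step drawn here, read from left to right, is a retro-Diels-Alder loss of dinitrogen from a 3,6-dihydropyridazine to a diene. The reactant `F[C:9]1=[CH:5][C@@H:3](c2ccccc2)[N:8]=[N:1][CH2:7]1` is a six-membered ring of four carbons and two nitrogens. Around it run C9, C5, C3, N8, N1 and C7, in that order. Two double bonds stand in the ring, C5-C9 between carbons and N1-N8 between the nitrogens. C5 bears one hydrogen and is bonded to both C3 and C9. The nitrogens carry no substituent, and each is joined to one saturated carbon: N8 to C3, N1 to C7. These two carbon-nitrogen single bonds are the ones lost: C3-N8 breaks and C7-N1 breaks, which opens the ring at two places. The nitrogens depart as dinitrogen `[N:8]#[N:1]`, with N1-N8 now a triple bond. The four carbons remain joined as the open chain of the diene `[CH2:7]=[C:9](F)/[CH:5]=[CH:3]/c1ccccc1`, where C3-C5 rises to a double bond, C9-C7 rises to a double bond and C5-C9 drops to a single bond. C3 now bears its phenyl group and one hydrogen on a double bond drawn trans, and its stereocentre is gone; C7 is a terminal methylene carbon; C9 bears the fluorine at an inner position of the diene. Counted from the reactant at its lowest located minimum: electronic energies, gas phase, geometries from B3LYP-D3(BJ)/def2-SVP throughout. The barrier of this step: 5.8 kcal/mol at B3LYP/def2-SVP; 7.2 kcal/mol at B3LYP-D3(BJ)/def2-SVP; the move, +1.4 kcal/mol. Its class, 326 steps computed alike, has a median of -0.2 kcal/mol for that change, with eight of ten from -0.8 kcal/mol to +0.4 kcal/mol: this step lies over the upper end of that span. A small median move, -0.2 kcal/mol: on a next step of this class computed alike allow for 0.6 kcal/mol around the barrier at B3LYP/def2-SVP with the median added: so near the sum came to the barrier at B3LYP-D3(BJ)/def2-SVP in eight of ten or more of these steps. On this step itself 5.8 kcal/mol with the median added gives 5.6 kcal/mol, 1.6 kcal/mol from the 7.2 kcal/mol at B3LYP-D3(BJ)/def2-SVP: outside that allowance.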